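The bonds that have to be made in `O=[N+]([O-])/[CH:8]=[CH:1]/[CH:3]=[CH2:4].CO/[CH:9]=[CH:2]/C=O>>CO[C@H:9]1[C@@H:8]([N+](=O)[O-])[CH:1]=[CH:3][CH2:4][C@@H:2]1C=O` are C4-C2 and C8-C9. Among the bonds already drawn, none breaks outright: C4-C3, C1-C8 and C2-C9 each drop to a single bond, and C3-C1 rises to a double bond. The two new bonds close a six-membered ring that carries the nitro group on C8, the methoxy group on C9 and the formyl group on C2, and the double bond left in that ring lies between C1 and C3.

As drawn, from left to right, this step is a Diels-Alder reaction.

Which structures does the calculation work with? The saddle point and the minima on both sides were optimised at B3LYP-D3(BJ)/def2-SVP, and each other level named below is a single point on those geometries. At the saddle point the reacting atoms form a ring of six atoms, and its shape is exo, with the formyl group s-cis to the reacting C2-C9 double bond.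

How high is the barrier at the level where these structures were found, what does each other level make of it, and how far apart do those figures lie? Take the height at the geometries' own level to begin with. Unless something else is named, an energy here is an electronic energy at B3LYP-D3(BJ)/def2-SVP in the gas phase and a barrier is counted from the separated molecules. For the exo saddle point, the calculation gives a 12.5 kcal/mol barrier above the separated molecules, in electronic energy at B3LYP-D3(BJ)/def2-SVP in the gas phase.

What, then, do the single points say of the same saddle point? The first of them yields an 18.5 kcal/mol barrier above the separated molecules, in electronic energy at B3LYP-D3(BJ)/def2-TZVP//B3LYP-D3(BJ)/def2-SVP in the gas phase. The next level assigns the step a 14.5 kcal/mol barrier above the separated molecules, in electronic energy at M06-2X/6-31G(d)//B3LYP-D3(BJ)/def2-SVP in the gas phase. Then comes a 19.4 kcal/mol barrier above the separated molecules, in electronic energy at M06-2X/def2-TZVP//B3LYP-D3(BJ)/def2-SVP in the gas phase. The remaining level puts down a 16.4 kcal/mol barrier above the separated molecules, in electronic energy at ωB97X-D/def2-SVP//B3LYP-D3(BJ)/def2-SVP in the gas phase.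

Now the reaction energies, which the new ring brings into question at each of these levels. The geometries' own level comes to a reaction energy of -35.9 kcal/mol between the separate, relaxed molecules of the two sides, in electronic energy at B3LYP-D3(BJ)/def2-SVP in the gas phase. The first single point on the same minima yields a reaction energy of -26.1 kcal/mol between the separate, relaxed molecules of the two sides, in electronic energy at B3LYP-D3(BJ)/def2-TZVP//B3LYP-D3(BJ)/def2-SVP in the gas phase. Next stands a reaction energy of -42.8 kcal/mol between the separate, relaxed molecules of the two sides, in electronic energy at M06-2X/6-31G(d)//B3LYP-D3(BJ)/def2-SVP in the gas phase. After it comes a reaction energy of -35.3 kcal/mol between the separate, relaxed molecules of the two sides, in electronic energy at M06-2X/def2-TZVP//B3LYP-D3(BJ)/def2-SVP in the gas phase. The remaining level gives the step a reaction energy of -44.3 kcal/mol between the separate, relaxed molecules of the two sides, in electronic energy at ωB97X-D/def2-SVP//B3LYP-D3(BJ)/def2-SVP in the gas phase.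

How far does each barrier lie from the one at the level of the geometries? Take the levels in the order used above. To start with, going from B3LYP-D3(BJ)/def2-SVP to B3LYP-D3(BJ)/def2-TZVP//B3LYP-D3(BJ)/def2-SVP, in electronic energy in the gas phase, raises the barrier, counted from the separated molecules, by 6.0 kcal/mol. Next, going from B3LYP-D3(BJ)/def2-SVP to M06-2X/6-31G(d)//B3LYP-D3(BJ)/def2-SVP, in electronic energy in the gas phase, raises the barrier, counted from the separated molecules, by 2.0 kcal/mol. For the level after that, going from B3LYP-D3(BJ)/def2-SVP to M06-2X/def2-TZVP//B3LYP-D3(BJ)/def2-SVP, in electronic energy in the gas phase, raises the barrier, counted from the separated molecules, by 6.9 kcal/mol. And at the end of the row, going from B3LYP-D3(BJ)/def2-SVP to ωB97X-D/def2-SVP//B3LYP-D3(BJ)/def2-SVP, in electronic energy in the gas phase, raises the barrier, counted from the separated molecules, by 3.9 kcal/mol.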